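How high is the barrier for this ring opening, and which of the numbers people quote is the barrier?

Let us begin with the drawing: `O=[C:7]1[CH:3]=[C:8](C(F)(F)F)[C@@H:6]1c1ccoc1>>O=[C:7]=[CH:3]/[C:8](C(F)(F)F)=[CH:6]\c1ccoc1`. The reactant has a four-membered ring. C7 carries the carbonyl oxygen, C3 a hydrogen, C8 the trifluoromethyl group, and C6 a hydrogen and the furyl group. C6 is bonded to both C7 and C8.

Compare the two sides. C7-C6 breaks. C7-C3 rises to a double bond, C8-C6 rises to a double bond, and C3-C8 drops to a single bond.

As drawn, from left to right, this step is an electrocyclic ring opening of a cyclobutenone to a vinylketene.

From these structures alone, what would one predict? The forecaster reasoned that opening the ring would release energy, and it judged ketenes to be comparatively unstable groups. It expected the conjugated dienyl ketene array to help the product. It also expected the furyl group, placed inward on the ketene side, to cost some energy. The trifluoromethyl group was thought to destabilise the ketene end mildly. The forecaster concluded that the reaction would be slightly uphill.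

For the barrier, the forecaster reasoned that the partial breaking of the C7-C6 bond would set the height. It thought that the furyl group would weaken that bond, but it argued that the inward rotation of that group would raise the transition state.

Now to the calculation. One saddle point can carry several correct numbers, and each needs its setting named. One convention first: what follows is electronic energy at ωB97M-V/def2-TZVP on geometries from B3LYP-D3(BJ)/def2-SVP in the gas phase wherever nothing else is named, with each barrier counted from the minimum at the reactant end of the path.

For this opening, the calculation arrives at a 29.7 kcal/mol barrier in electronic energy above the minimum at the reactant end of the path at ωB97M-V/def2-TZVP//B3LYP-D3(BJ)/def2-SVP in the gas phase.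

The blind forecast of 31.0 kcal/mol for the barrier in electronic energy above the minimum at the reactant end of the path at ωB97M-V/def2-TZVP//B3LYP-D3(BJ)/def2-SVP in the gas phase was 1.3 kcal/mol too high, which counts as a hit.

Now keep the geometries and change only the method behind the energy. The barrier in electronic energy above the minimum at the reactant end of the path in the gas phase, always with the saddle point and the minima on both sides as optimised at B3LYP-D3(BJ)/def2-SVP, comes to 25.7 kcal/mol at B3LYP-D3(BJ)/def2-SVP, 29.9 kcal/mol at M06-2X/6-31G(d), 30.1 kcal/mol at ωB97X-D/def2-TZVP and 29.7 kcal/mol at ωB97M-V/def2-TZVP.

How far does the barrier move against the level that built the geometries? In electronic energy in the gas phase, the change from B3LYP-D3(BJ)/def2-SVP to M06-2X/6-31G(d)//B3LYP-D3(BJ)/def2-SVP raises the barrier, counted from the minimum at the reactant end of the path, by 4.1 kcal/mol. Next to that, in electronic energy in the gas phase, the change from B3LYP-D3(BJ)/def2-SVP to ωB97X-D/def2-TZVP//B3LYP-D3(BJ)/def2-SVP raises the barrier, counted from the minimum at the reactant end of the path, by 4.4 kcal/mol.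

The surrounding medium comes last, with two continuum treatments for each of two solvents. Going from the gas phase to a conductor-like polarizable continuum model of toluene at B3LYP-D3(BJ)/def2-SVP, in electronic energy, moves the barrier, counted from the minimum at the reactant end of the path, by 0.8 kcal/mol, which counts as about the same, and going from the gas phase to the SMD (solvation model based on density) continuum model of toluene at B3LYP-D3(BJ)/def2-SVP, in electronic energy, raises the barrier, counted from the minimum at the reactant end of the path, by 1.1 kcal/mol. Going from the gas phase to a conductor-like polarizable continuum model of acetonitrile at B3LYP-D3(BJ)/def2-SVP, in electronic energy, raises the barrier, counted from the minimum at the reactant end of the path, by 1.3 kcal/mol, and going from the gas phase to the SMD (solvation model based on density) continuum model of acetonitrile at B3LYP-D3(BJ)/def2-SVP, in electronic energy, raises the barrier, counted from the minimum at the reactant end of the path, by 1.7 kcal/mol.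

That leaves the place where the step leads. The path ends with a -6.1 kcal/mol reaction energy in electronic energy between the minima at the two ends of the path at ωB97M-V/def2-TZVP//B3LYP-D3(BJ)/def2-SVP in the gas phase. Beside it stands a -9.6 kcal/mol reaction energy in electronic energy between the minima at the two ends of the path at B3LYP-D3(BJ)/def2-SVP in the gas phase.

For the two ends of the path, the blind forecast of 4.0 kcal/mol for the reaction energy in electronic energy between the minima at the two ends of the path at ωB97M-V/def2-TZVP//B3LYP-D3(BJ)/def2-SVP in the gas phase was 10.1 kcal/mol too high.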